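`[CH2:5]=[O+:3][O-:6].O=C1CCC[CH:8]=[C:1]1Cl>>O=C1CCC[C@@H:8]2[CH2:5][O:3][O:6][C@:1]12Cl`

`[CH2:5]=[O+:3][O-:6].C[C:1]1=[CH:8]CCCC1=O>>C[C@@:1]12C(=O)CCC[C@@H:8]1[CH2:5][O:3][O:6]2`

The pair shown is made of two reactions of a single class: from left to right as drawn, a 1,3-dipolar cycloaddition of a carbonyl oxide to an alkene each time.

One swap separates the two drawings: the chloro member has a chlorine atom on C1, and the methyl member has a methyl group on that same carbon. Each left-hand side holds two molecules. One is the carbonyl oxide, a three-atom chain of C5, O3 and O6, with a double bond from C5 to O3, a formal plus on O3 and a formal minus on O6. The other is a ketone built on a six-membered ring, with a ring double bond between C1 and C8. Each right-hand side holds one molecule: a five-membered ring with two neighbouring oxygens, fused to the six-membered ketone ring and free of formal charges. Reading across, C5-C8 forms and O6-C1 forms, the same two new bonds in both members. C5-O3 drops to a single bond, and C8-C1 drops to a single bond. The swapped group stands directly on one of the reacting atoms on both sides. On the left, C1 is an alkene carbon next to the ketone carbon. On the right, C1 is the ring-fusion carbon, bonded to O6 and C8 and still next to the ketone carbon.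

For both members the reaction energy is taken between the separate, relaxed molecules of the two sides, right-hand side less left-hand side; only the kind of energy changes; level and medium stay B3LYP-D3(BJ)/def2-SVP and the gas phase; lower means more negative or less positive, and a lower member is named only where the two differ by more than 1.0 kcal/mol; the structures of reactants and products were optimised once, at B3LYP-D3(BJ)/def2-SVP, and their harmonic frequencies come from that level too; free energy is meant at 298.15 K, with each molecule as an ideal gas at 1 atm; a product that is one molecule has less free motion than the two reactants had, and only the free energy counts that loss of entropy.

In electronic energy the reaction energy of the chloro member is -64.0 kcal/mol and that of the methyl member -60.4 kcal/mol; the chloro member's reaction energy is the lower of the two, by 3.6 kcal/mol.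

The reaction energies in free energy are -46.1 kcal/mol (the chloro member) and -42.3 kcal/mol (the methyl member); the two differ by 3.8 kcal/mol, with the chloro member the lower.

On paper, the methyl member's reaction forwards and the chloro member's backwards add up to an exchange, whose energy is the methyl member's reaction energy less the chloro member's.

The chloro member's reaction energy shifts by +17.9 kcal/mol between electronic energy and free energy; the methyl member's shifts by +18.1 kcal/mol; that takes the difference from +3.6 kcal/mol to +3.8 kcal/mol: a change of 0.2 kcal/mol.

For this class the count runs over 196 pairs, which draw on 175 reactions: a reaction energy shifts by 17.9 kcal/mol in the median, a difference by 0.4 kcal/mol (sizes only); eight in ten differences change by 0.8 kcal/mol at most; for the 136 pairs that can be ranked in electronic energy, the ranking in free energy is the same in 121, reversed in none and too close to call in 15; that count includes this pair.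

On a further pair from this class, the difference in free energy can be put equal to the one in electronic energy, a rule that is off by 0.8 kcal/mol or less eight times out of ten; the ranking is kept in 121 of 136 ranked pairs; the 0.4 kcal/mol of a difference compares with 17.9 kcal/mol for a reaction energy on its own: at least double; what is measured is the change of the kind of energy, not the error of the harmonic treatment.

Held against that rule, this pair's difference changes by 0.2 kcal/mol, within the rule's 0.8 kcal/mol; the ranking is the same both times: the chloro member lies lower in electronic energy and in free energy.

How often such an estimate holds was counted on some computed cases of the class; for further cases it may hold less often.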